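The forecaster thought of charge separation as the main cost on seeing `C(CC[CH2:6][Br:5])[N:1]([C@H]1CC[C@@H](CC1)O)Cc1cnc(s1)C(=O)N1CCc2c(cccc21)-c1ccc2ocnc2c1>>O[C@H]1CC[C@@H](CC1)[N+:1]1([CH2:6]CCC1)Cc1cnc(s1)C(N1CCc2c1cccc2-c1cc2c(cc1)ocn2)=O.[Br-:5]`. The change drawn is a displacement of bromide by an amine of the same chain, which closes a ring. In the reactant N1 is a neutral amine nitrogen bearing three carbon groups. One of them is a four-carbon chain whose terminal carbon C6 bears Br5. The other two are a hydroxycyclohexyl ring and a methylene group on a thiazole ring. The bond N1-C6 forms and the bond C6-Br5 breaks. The product is a cation holding a new five-membered ring, beside a bromide anion.

The forecaster reasoned that a neutral molecule would become a separated cation and anion. It reasoned that the transition state must carry much of this ionic character. Only internal electrostatic attraction and the polarizable framework should be there to stabilize it. Bromide should leave readily and the alkylamine nitrogen should attack strongly. The forecaster expected these two features to hold the barrier down. The cyclohexyl ring and the thiazolylmethyl group should make four-coordinate nitrogen harder to reach. The short tether should bend the three reacting atoms away from a line and add a further cost. The departing bromide should gain some help from the positive nitrogen center and nearby polarizable groups. The forecaster judged the barrier from this balance of costs and aids. The forecaster pictured a late, ion-pair-like transition state with C6-Br5 strongly stretched and N1-C6 substantially formed.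

Energies and geometries were obtained with a neural network potential, OrbMol v2. The measure is gas-phase electronic energy, from the reactant-side minimum, unless noted. For this ring closure the calculation returns a barrier of 28.2 kcal/mol. The blind forecast of 24.0 kcal/mol for the barrier proved 4.2 kcal/mol too low. The overall step carries a reaction energy of 3.0 kcal/mol, between the path's two minima, with the products together as an ion pair. Bond orders are of Wiberg's kind, from GFN2-xTB. The two changing bonds show a C6-Br5 bond order of 0.54 in the transition state and an N1-C6 bond order of 0.33. By these bond orders, the transition state lies earlier than the forecaster pictured. For the bond that breaks, the computed geometry has C6-Br5 at 1.96 Å at the start of the path, and next comes C6-Br5 at 2.50 Å in the transition structure. The forecast of 2.60 Å for C6-Br5 turned out 0.10 Å too long. For the bond that forms, the optimised structures give N1-C6 measuring 1.52 Å at the end of the path, beside N1-C6 at 2.03 Å in the transition structure. The guess of 2.05 Å for N1-C6 lay 0.02 Å too long. One starting conformer underlies the barrier. The potential imitates ωB97M-V in def2-TZVPD. The reaction energy is uphill only because nothing solvates the ions in the gas phase: in a polar solvent such a ring closure runs downhill, to the ammonium salt.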